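`C/[CH:5]=[C:6](\N)C[C:2](=O)[OH:3]`

Which of the bonds among C2, O3, C5 and C6 have to be made and broken in `C/[CH:5]=[C:6](\N)C[C:2](=O)[OH:3]>>C[CH:5]([OH:3])[C:6]1(N)C[C:2]1=O`? In this step, as in every member of its class, a carbon-carbon bond forms, a carbon-oxygen bond forms, a carbon-oxygen bond breaks and a carbon-carbon double bond becomes a single bond; the members are steps that start from one molecule, all from a public data set and recomputed here. For the class it counts which bonds change and which of them share an atom, nothing else in the molecule; no member has more than 10 non-hydrogen atoms.

What is the starting molecule? The reactant `C/[CH:5]=[C:6](\N)C[C:2](=O)[OH:3]` is an open chain of five carbons that ends in a carboxylic acid. C2 is the carboxyl carbon, with a doubly bonded oxygen and the hydroxyl oxygen O3. A methylene group joins C2 to C6. C6 carries an amino group and is double-bonded to C5, and C5 carries a methyl group and one hydrogen.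

Which atoms do the changes connect? C2-C6 forms between the carboxyl carbon and the alkene carbon with the amino group, two atoms that are linked through the methylene group in the reactant. C5-O3 forms at the other alkene carbon. C2-O3 breaks at the carboxyl carbon. C6-C5 drops to a single bond.

What is new in the product? The product `C[CH:5]([OH:3])[C:6]1(N)C[C:2]1=O` has a three-membered carbon ring of C2, C6 and the methylene carbon: it is a cyclopropanone, with the ketone at C2. C6 now bears the amino group and C5 as a side chain, and C5 bears the hydroxyl group, the methyl group and one hydrogen.

Counted from the minimum at the reactant end of the path: electronic energies, gas phase, geometries from B3LYP-D3(BJ)/def2-SVP throughout. This step's barrier is 87.9 kcal/mol at B3LYP-D3(BJ)/def2-SVP and 87.5 kcal/mol at ωB97M-V/def2-TZVP: it moves by -0.4 kcal/mol. For that change the class's median is +0.1 kcal/mol over 125 steps computed alike; eight of ten lie between -1.9 kcal/mol and +3.1 kcal/mol; this step lies inside that span. A small median move, +0.1 kcal/mol: the allowance is what to mind; for a next step of this class computed alike, add the class's median to its barrier at B3LYP-D3(BJ)/def2-SVP and allow 3.0 kcal/mol either way for the barrier at ωB97M-V/def2-TZVP: in the class itself that held for eight of ten or more of the steps. With nothing added this step's barriers at B3LYP-D3(BJ)/def2-SVP and at ωB97M-V/def2-TZVP lie 0.4 kcal/mol apart; adding the median gives 88.0 kcal/mol and leaves 0.5 kcal/mol: within the allowance; on this step the median added makes the miss larger, not smaller. This step belongs to the 125 steps counted.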